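Look at the two molecules as drawn before you think about any energy. In `C[CH:9]=[O:1]` the carbonyl carbon C9 carries a methyl group and a hydrogen, and it is double-bonded to O1. In `N[C:3](N)=[N:8]O` the carbon C3 carries two amino groups and is double-bonded to N8, which bears a hydroxyl group. What has to happen to reach `C[CH:9]1[O:1][C:3](N)(N)[N:8]1O`? C9-N8 forms and O1-C3 forms. C9-O1 drops to a single bond, and C3-N8 drops to a single bond. The product as drawn has a ring of oxygen, nitrogen and two carbons, with both amino groups still on C3 and the hydroxyl group still on N8.

What does the saddle point look like? There the reacting atoms C9, O1, C3 and N8 form a ring of four atoms.

Now you need an energy, and an energy needs a convention. Here it is: the level is B3LYP-D3(BJ)/def2-SVP in the gas phase and the energies are given in electronic energy, unless something else is named; a barrier is counted from the separated molecules. How high is the climb at the level where the geometries were found? The optimised structures yield a 26.8 kcal/mol barrier in electronic energy above the separated molecules at B3LYP-D3(BJ)/def2-SVP in the gas phase.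

What does that number contain from the dispersion term? A single point with that term left out gives a 32.2 kcal/mol barrier in electronic energy above the separated molecules at B3LYP/def2-SVP//B3LYP-D3(BJ)/def2-SVP in the gas phase. You can read the contribution directly: at B3LYP-D3(BJ)/def2-SVP, in electronic energy, the D3(BJ) dispersion term lowers the barrier, counted from the separated molecules, by 5.4 kcal/mol.

Next, take the remaining level, again as a single point on those optimised structures. What does the barrier come to there? The calculation finds a 27.8 kcal/mol barrier in electronic energy above the separated molecules at ωB97M-V/def2-TZVP//B3LYP-D3(BJ)/def2-SVP in the gas phase. How does this stand against the geometry's own level? For this saddle point, in electronic energy in the gas phase, the change from B3LYP-D3(BJ)/def2-SVP to ωB97M-V/def2-TZVP//B3LYP-D3(BJ)/def2-SVP moves the barrier, counted from the separated molecules, by 0.9 kcal/mol, which counts as about the same.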